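Which bonds change in the step `C1CC[C:10]([N-:3][N+:8]#[C:7]C2CC2)=[C:5]([CH3:1])C1>>C1CC/[C:10](=[N:3]/[N:8]=[CH:7]/C2CC2)[C:5](=[CH2:1])C1`, and what does the calculation say of its reaction energy?

H1-C7 has to be made and H1-C1 has to be broken. As drawn, from left to right, this step is a [1,6] shift of hydrogen from a methyl group, cis to the dipole on the far carbon of the vinyl group, to the nitrile carbon of an N-vinyl nitrile imine, giving an azine. This shift is one of two rival steps of this nitrile imine, and this calculation does not show it to beat the other, ring closure to a 4H-pyrazole.

The reactant `[CH3:1][C:5]1=[C:10]([N-:3][N+:8]#[C:7]C2CC2)CCCC1` is a cyclohexene with a methyl group on one alkene carbon and a nitrile imine on the other. C1 is the methyl carbon, and it holds H1 beside two other hydrogens. C7 is the nitrile carbon: it bears a cyclopropyl group and has no hydrogen on the reactant side. The nitrile imine is drawn with a negative charge on N3 and a positive charge on N8. C1 and C7 are the ends of a chain of six atoms running through C5, C10, N3 and N8.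

The product `[CH2:1]=[C:5]1CCCC/[C:10]1=[N:3]/[N:8]=[CH:7]/C1CC1` is an azine on a cyclohexane ring with an exocyclic methylene, and it carries no formal charge on either nitrogen. With H1 gone, C1 is the methylene end, C1-C5 rises to a double bond and C5-C10 drops to a single bond. C10-N3 rises to a double bond. N8-C7, a triple bond in the reactant as drawn, is a double bond in the product, and C7 bears the former H1 beside its cyclopropyl group.

Each reaction energy is the difference between the reactant and the product, each at its lowest located minimum: what the product side has, less what the reactant side has; the class is one in which one molecule becomes another; the level is B3LYP-D3(BJ)/def2-SVP in the gas phase, for geometries and harmonic frequencies too; the free energies refer to 298.15 K and to ideal gases at 1 atm each; by the entropy term is meant minus the temperature times the step's change of entropy: plus where entropy falls, minus where it rises. In electronic energy the reaction energy is -17.6 kcal/mol, in free energy -16.8 kcal/mol: this step's correction comes to +0.8 kcal/mol. The number of molecules stays the same, so translation and nearly all rotation carry over: the entropy term alone comes to +0.8 kcal/mol. Whatever the class, over 17,607 computed steps in which one molecule becomes another, the largest with 26 non-hydrogen atoms, the corrections have their median at +0.1 kcal/mol; -1.6 kcal/mol to +3.1 kcal/mol holds four in five; without a class to go by, the rule by the count of molecules gives the estimate: the electronic reaction energy itself, with a margin of 3.0 kcal/mol. Taken by itself, this class has 99 counted steps with a median correction of +1.4 kcal/mol, and +0.6 kcal/mol to +2.5 kcal/mol holds four in five; this step lies inside that range. Knowing the class sharpens the estimate: add 1.4 kcal/mol to the electronic reaction energy of a further step to reach the one in free energy, margin 1.1 kcal/mol, and at least four in five of the counted corrections lie that near the median; such a margin covers the correction alone and says nothing of how accurate either reaction energy is; 1.1 kcal/mol on a median correction of 1.4 kcal/mol: more than half: what the class adds for a further step is the direction of the correction more than a number. On this step the rule by the count of molecules adds nothing: -17.6 kcal/mol against -16.8 kcal/mol computed, 0.8 kcal/mol apart, inside the count's margin of 3.0 kcal/mol. By the class's median, -17.6 kcal/mol plus 1.4 kcal/mol, the estimate for this step is -16.2 kcal/mol: a gap of 0.6 kcal/mol to the computed -16.8 kcal/mol, inside the class's margin of 1.1 kcal/mol; of the two the class's rule lands nearer. With the geometries unchanged, a better level, ωB97M-V/def2-TZVP, gives this step an electronic reaction energy of -25.6 kcal/mol.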